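`C/[C:3](=[N:2]/[H])[O:1]C[C:9]#[CH:8]`

Six atoms make up the ring at the saddle point in which the bonds change: H2, N2, C3, O1, C9 and C8. The reactant `[H]/[N:2]=[C:3](/C)[O:1]C[C:9]#[CH:8]` carries O1 on C3 and also on a methylene group, and that methylene group bears the triple bond C9-C8; N2 carries H2. The products as drawn are `[CH2:8]=[C:9]1C[O:1]1`, with a ring of three atoms that holds O1 and C9, and `C[C:3]#[N:2]`. Two bonds form, C8-H2 and O1-C9, and two break, N2-H2 and C3-O1. C3-N2 is drawn double in the reactant and triple in the product; C9-C8 is drawn triple in the reactant and double in the product.

The saddle point and the minima on both sides of it were optimised at B3LYP-D3(BJ)/def2-SVP. Each of the other levels is a single point on those geometries. How high is the barrier to this reorganisation, what number does each level attach to it, and how far apart do those numbers stand?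

The level is B3LYP-D3(BJ)/def2-SVP in the gas phase and the energies are given in electronic energy, unless something else is named; a barrier is counted from the minimum at the reactant end of the path. On that footing the step has a barrier in electronic energy above the minimum at the reactant end of the path at B3LYP-D3(BJ)/def2-SVP in the gas phase that comes to 66.8 kcal/mol. The first single point returns a barrier in electronic energy above the minimum at the reactant end of the path at B3LYP/def2-SVP//B3LYP-D3(BJ)/def2-SVP in the gas phase that comes to 67.0 kcal/mol. The second brings a barrier in electronic energy above the minimum at the reactant end of the path at M06-2X/def2-TZVP//B3LYP-D3(BJ)/def2-SVP in the gas phase that comes to 74.1 kcal/mol. The third brings a barrier in electronic energy above the minimum at the reactant end of the path at ωB97M-V/def2-TZVP//B3LYP-D3(BJ)/def2-SVP in the gas phase that comes to 71.9 kcal/mol.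

What separates the two ends of the path? The optimised structures themselves give a reaction energy of 7.7 kcal/mol in electronic energy between the minima at the two ends of the path at B3LYP-D3(BJ)/def2-SVP in the gas phase. The first single point returns a reaction energy of 5.8 kcal/mol in electronic energy between the minima at the two ends of the path at B3LYP/def2-SVP//B3LYP-D3(BJ)/def2-SVP in the gas phase. The second brings a reaction energy of 7.3 kcal/mol in electronic energy between the minima at the two ends of the path at M06-2X/def2-TZVP//B3LYP-D3(BJ)/def2-SVP in the gas phase. The third brings a reaction energy of 6.9 kcal/mol in electronic energy between the minima at the two ends of the path at ωB97M-V/def2-TZVP//B3LYP-D3(BJ)/def2-SVP in the gas phase.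

Each single point can now be set against the level of the geometries, in the same sequence. Going from B3LYP-D3(BJ)/def2-SVP to B3LYP/def2-SVP//B3LYP-D3(BJ)/def2-SVP, in electronic energy in the gas phase, moves the barrier, counted from the minimum at the reactant end of the path, by 0.2 kcal/mol, which counts as about the same. For the second single point, going from B3LYP-D3(BJ)/def2-SVP to M06-2X/def2-TZVP//B3LYP-D3(BJ)/def2-SVP, in electronic energy in the gas phase, raises the barrier, counted from the minimum at the reactant end of the path, by 7.3 kcal/mol. For the third, going from B3LYP-D3(BJ)/def2-SVP to ωB97M-V/def2-TZVP//B3LYP-D3(BJ)/def2-SVP, in electronic energy in the gas phase, raises the barrier, counted from the minimum at the reactant end of the path, by 5.0 kcal/mol.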